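Student: If a paper quotes one barrier for this fragmentation, how much does that number depend on the level at which it was evaluated?

Tutor: Let us start with the molecule, `C[C:7](=O)[C:6](C)(C)[O:2][OH:3]`. C6 is a carbon with four neighbours: two methyl groups, the hydroperoxide oxygen O2, and the carbonyl carbon C7. C7 belongs to an acetyl group, with a methyl group and a doubly bonded oxygen of its own. O2 is joined to O3, and O3 bears H3, the only hydrogen in the molecule that sits on oxygen.

Now look at the products, `C[C:6](C)=[O+:2][O-:3]` and `C[CH:7]=O`. The acetyl carbon leaves with a hydrogen it did not have, and the rest keeps both oxygens. To get there, O3-H3 breaks and C7-H3 forms, which carries the hydrogen from the end of the peroxide to the carbonyl carbon. In the same step C6-C7 breaks, which splits the skeleton into two molecules. C6-O2 rises to a double bond, and the drawing puts a positive formal charge on O2 and a negative one on O3. The link between O2 and O3 stays.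

The saddle point and the minima on both sides of it were optimised at B3LYP-D3(BJ)/def2-SVP, and the other levels were evaluated as single points on those geometries. Two questions are open. What happens to the barrier when the dispersion term is left out and the rest is kept? What happens when both the functional and the basis set are exchanged?

One convention before any energy: what follows is electronic energy at B3LYP-D3(BJ)/def2-SVP in the gas phase wherever nothing else is named, with each barrier counted from the minimum at the reactant end of the path.

Take the closely related level to begin with: going from B3LYP-D3(BJ)/def2-SVP to B3LYP/def2-SVP//B3LYP-D3(BJ)/def2-SVP, in electronic energy in the gas phase, moves the barrier, counted from the minimum at the reactant end of the path, by 0.1 kcal/mol, which counts as about the same.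

For the other level, going from B3LYP-D3(BJ)/def2-SVP to M06-2X/def2-TZVP//B3LYP-D3(BJ)/def2-SVP, in electronic energy in the gas phase, raises the barrier, counted from the minimum at the reactant end of the path, by 9.0 kcal/mol.

Now the barriers themselves, in the same order of levels: on the geometries optimised at B3LYP-D3(BJ)/def2-SVP, the saddle point's and those of the minima on both sides, the barrier in electronic energy above the minimum at the reactant end of the path in the gas phase comes to 62.8 kcal/mol at B3LYP-D3(BJ)/def2-SVP, 62.7 kcal/mol at B3LYP/def2-SVP and 71.8 kcal/mol at M06-2X/def2-TZVP.

The reaction energies remain. At the geometry's own level the calculation finds a 35.7 kcal/mol reaction energy in electronic energy between the minima at the two ends of the path at B3LYP-D3(BJ)/def2-SVP in the gas phase.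

With the dispersion term left out it is a 32.9 kcal/mol reaction energy in electronic energy between the minima at the two ends of the path at B3LYP/def2-SVP//B3LYP-D3(BJ)/def2-SVP in the gas phase.

The third level yields a 40.5 kcal/mol reaction energy in electronic energy between the minima at the two ends of the path at M06-2X/def2-TZVP//B3LYP-D3(BJ)/def2-SVP in the gas phase.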